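`C1C[C:7](=[O+:1][O-:2])C1.COC(=O)CC[NH2:3]`

Look for three bonds, C7-N3, O2-H3 and N3-H3, in this reaction with its atoms labelled: `C1C[C:7](=[O+:1][O-:2])C1.COC(=O)CC[NH2:3]>>COC(=O)CC[NH:3][C:7]1([O:1][OH:2])CCC1`. As drawn, from left to right, this step is an addition of an N-H bond across a carbonyl oxide.

What do you have on the left? One molecule, `[O-:2][O+:1]=[C:7]1CCC1`, is a carbonyl oxide built on a four-membered ring of carbon atoms. You can read C7 in it as a ring member, joined by a double bond to O1. O1 carries a formal plus charge, and the terminal oxygen O2 carries a formal minus charge. The other molecule, `COC(=O)CC[NH2:3]`, is a methyl ester with a primary amine at the far end of its chain. N3 is the amine nitrogen, two methylene groups separate it from the ester group, and H3 is one of its two hydrogens.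

And on the right? You have one molecule, `COC(=O)CC[NH:3][C:7]1([O:1][OH:2])CCC1`, with no formal charge on any atom. Which bonds are new there? C7-N3 forms, tying the chain to the ring carbon, and O2-H3 forms at the terminal oxygen. Which bond is gone? N3-H3 breaks, and the nitrogen is now a secondary amine. C7-O1 drops to a single bond. What sits on C7 in the product? You find N3 and a hydroperoxide group, made up of O1, O2 and H3.

The class is one in which two molecules become one; the two reaction energies told here are taken between the separate, relaxed molecules of the two sides, as the product side's energy less the reactant side's; geometries, harmonic frequencies and energies are all computed at B3LYP-D3(BJ)/def2-SVP in the gas phase; 298.15 K, every species an ideal gas at 1 atm; the entropy term means minus the temperature times the entropy of the product side less that of the reactant side, so lost entropy shows as a plus. The electronic reaction energy of this step, -56.0 kcal/mol, becomes -37.7 kcal/mol in free energy: the correction amounts to +18.3 kcal/mol. The entropy term alone comes to +15.3 kcal/mol: the product is one molecule where two moved and turned freely, and that motion is now vibration; the remaining +3.0 kcal/mol of the correction comes from zero-point energy and thermal enthalpy. Over all 30,148 computed steps in which two molecules become one, whatever their class, none larger than 28 non-hydrogen atoms, the corrections have their median at +18.1 kcal/mol; +16.0 kcal/mol to +19.8 kcal/mol holds four in five; where no class is known, the rule by the count of molecules serves: add 18.1 kcal/mol to the electronic reaction energy and keep a margin of 2.1 kcal/mol. The margin is too narrow for some kinds of joining, though, whose correction is only about 15 kcal/mol. Taken by itself, this class has 41 counted steps with a median correction of +15.8 kcal/mol, and +13.9 kcal/mol to +17.2 kcal/mol holds four in five; this step's own correction lies over that range. With the class known, add 15.8 kcal/mol to a further step's electronic reaction energy to get the one in free energy, with a margin of 1.9 kcal/mol, and at least four in five of the counted corrections lie that near the median; both margins are on the correction between the two kinds of energy, neither on the level's own error. This step by the count of molecules: -37.9 kcal/mol, against -37.7 kcal/mol from the calculation, a gap of 0.2 kcal/mol, inside the count's margin of 2.1 kcal/mol. The class's rule, worked likewise: -56.0 kcal/mol plus 15.8 kcal/mol gives -40.2 kcal/mol, and that lies 2.5 kcal/mol from the computed -37.7 kcal/mol, outside the class's margin of 1.9 kcal/mol; the nearer estimate is the one by the count of molecules.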